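We stand at the reactant end of the path and take the cation on the left of the board. Here is the step as we draw it, with labels on the reacting atoms: `CO[C+:2]([CH:8]=[CH2:3])[C:5](OC)=[CH2:7]>>CO[C:2]1=[C:5](OC)[CH2:7][CH2:3][CH+:8]1`. The step drawn here, read from left to right, is a 4 pi electrocyclic ring closure of a pentadienyl cation.

Let us read the left side atom by atom. C2 carries the formal positive charge and a methoxy group. It has two carbon neighbours, C8 and C5. C8 bears one hydrogen and is double-bonded to C3, a methylene end. C5 carries the second methoxy group and is double-bonded to C7, the other methylene end. So the chain runs C3, C8, C2, C5, C7, five carbons in a row with a methylene carbon at each terminus.

Now the right side. C3 and C7 are joined, so a ring closes. The drawn product holds a five-membered ring. Going round it we meet C2, C5, C7, C3 and C8. C3-C7 is the new bond, and the drawing shows no bond that breaks. C3-C8 drops to a single bond. C5-C7 drops to a single bond. C2 and C5 now share a double bond, and each keeps its methoxy group. The formal charge stands on C8, which keeps its hydrogen.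

The bond to watch, then, is C3-C7. We want its length and its order along the path, and the energy that goes with them. What follows is electronic energy at B3LYP-D3(BJ)/def2-SVP in the gas phase wherever nothing else is named, with each barrier counted from the minimum at the reactant end of the path. By bond order is meant the Wiberg bond order in the IAO basis, by charge the IAO charge.

Now C3 and C7 in the calculation: at 25% of the stretch of the path in which the bonds change the electronic energy at B3LYP-D3(BJ)/def2-SVP in the gas phase is 9.3 kcal/mol above the minimum at the reactant end of the path, with C3-C7 at 2.47 Å (bond order 0.21).

Where does the transition state lie? The transition state comes at 41% of the stretch of the path in which the bonds change.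

How high does that saddle point stand? The climb comes out as a barrier of 11.3 kcal/mol in electronic energy above the minimum at the reactant end of the path at B3LYP-D3(BJ)/def2-SVP in the gas phase, with a barrier of 12.4 kcal/mol in electronic energy above the minimum at the reactant end of the path at ωB97M-V/def2-TZVP//B3LYP-D3(BJ)/def2-SVP in the gas phase beside it.

How far has the bond change come at the transition state? Judged by how far the bond change has come at the transition state, 34% (under 40% early, over 60% late), the transition state is early; the per cent of the stretch says where it lies on the way, which is another measure. The path runs in one stage.

Where along the stretch does C3-C7 reach the midpoint of its change? C3-C7 reaches half of its change at 53% of the stretch of the path in which the bonds change.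

We look once more at the new bond, C3-C7: at 97% of the stretch of the path in which the bonds change the electronic energy at B3LYP-D3(BJ)/def2-SVP in the gas phase is 16.5 kcal/mol below the minimum at the reactant end of the path, with C3-C7 at 1.63 Å (bond order 0.94). At 97% of that stretch the path is not yet at its end: the energy there lies 9.3 kcal/mol above the minimum at the product end of the path. The calculation finds a reaction energy in electronic energy between the minima at the two ends of the path at B3LYP-D3(BJ)/def2-SVP in the gas phase that comes to -25.8 kcal/mol.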